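`C[C:8]#[N+:6][CH-:2]/[C:7](C)=[N:9]/c1ccc(F)cc1`

The question asks which bonds change, and between which atoms, as this open-chain molecule closes its ring, and what the barrier of that closure comes to. As drawn, a methyl group sits on C8, a second methyl group sits on C7, a para-fluorophenyl group sits on N9, and C2 carries a single hydrogen: `C[C:8]#[N+:6][CH-:2]/[C:7](C)=[N:9]/c1ccc(F)cc1>>C[c:8]1[n:6][cH:2][c:7](C)[n:9]1-c1ccc(F)cc1`. As drawn, from left to right, this step is a ring closure of a C-imidoyl nitrile ylide to an imidazole.

The reactant is one neutral molecule, and its five reacting atoms form an open chain that runs C8, N6, C2, C7, N9. C8 is triply bonded to N6, and N6 bears a formal positive charge. C2, the next atom along the chain, bears a formal negative charge. C7 is singly bonded to C2 and doubly bonded to N9, so the chain ends in a carbon-nitrogen double bond with the aryl group on its nitrogen. The two ends of the chain, C8 and N9, are unbonded in the reactant. One sigma bond must form between them: C8-N9 forms and closes the ring. Nothing breaks, and no atom enters or leaves. The three remaining changes are changes of bond order. C8-N6 drops from a triple bond to a double bond. C7-N9 drops to a single bond. C2-C7 rises to a double bond. The product holds a new five-membered ring, in which N9 bears the aryl group and two ring bonds, C8 and C7 each keep their methyl group, and neither N6 nor C2 carries a formal charge.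

Both barriers count from the reactant at its lowest located minimum, at B3LYP-D3(BJ)/def2-SVP, with geometries and harmonic frequencies of that level, as an ideal gas at 298.15 K and 1 atm; in this class one molecule passes through the saddle point. The Gibbs free energy of activation is the electronic barrier plus the changes in zero-point energy and thermal enthalpy, plus the entropy term, which is minus the temperature times the change in entropy. A correction of +1.6 kcal/mol leads from 1.4 kcal/mol in electronic energy to 3.0 kcal/mol in free energy. One molecule keeps its translation and nearly all its rotation: the entropy term alone comes to +2.3 kcal/mol. Over 43 counted reactions of the class: a median of +0.7 kcal/mol, +0.2 kcal/mol to +1.1 kcal/mol for four in five; here it lies over that range. What to try on a further reaction of the class: add 0.7 kcal/mol, allow a margin of 0.5 kcal/mol; at least four cases in five stayed inside that. For this reaction the sum is 2.1 kcal/mol, the computed barrier 3.0 kcal/mol: a gap of 0.9 kcal/mol, outside the margin.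

How often such an estimate holds was counted on some computed cases of the class; for further cases it may hold less often.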